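We start with the first thing the forecaster thought on seeing the structures, so let us put them on the board: `[CH:9]#[N+:7][CH2-:6].C[C:8]#[C:3]c1cccc(F)c1>>C[C:8]1=[C:3](c2cccc(F)c2)[CH2:6][N:7]=[CH:9]1`. The step drawn here, read from left to right, is a 1,3-dipolar cycloaddition of a nitrile ylide to an alkyne. Partner A is `[CH:9]#[N+:7][CH2-:6]`, which bears C6, N7 and C9, and partner B is `C[C:8]#[C:3]c1cccc(F)c1`, which bears C3 and C8.

Let us read the drawing slowly. Partner A is a chain of three heavy atoms, with a formal positive charge on N7 and a formal negative charge on C6. Partner B has a triple bond between C8 and C3, with a methyl group on C8 and a fluorinated phenyl ring on C3. Two new bonds must form, C9-C8 and C6-C3. The drawn product is a five-membered ring.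

The forecaster thought that a dipole of this kind should be among the most reactive, with a high-lying occupied orbital concentrated on C6, a placement that is probably mistaken, since in a simple nitrile ylide that orbital is usually largest on the nitrile carbon, C9. From that placement on C6, the forecaster expected the main interaction to be donation from C6 into the triple bond of partner B. The forecaster reasoned that the aryl ring on C3 should lower the accepting orbital of partner B somewhat. From all this one would expect a low barrier. The forecaster reasoned that C6 should be the nucleophilic end (probably a mistake, as that end is usually the nitrile carbon), so C6-C3 should be the shorter of the two forming bonds. On the same probably mistaken premise, the forecaster judged that C9 should be the less reactive end, so C9-C8 should stay the longer one. The forecaster argued that so reactive a dipole in a strongly exothermic step should pass through an early transition state, with both forming bonds still long.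

Now we turn to the calculation, and we take our time over it. Before the molecules meet, we look at each partner alone. Partner A has the HOMO of partner A at -5.8 eV at B3LYP-D3(BJ)/def2-SVP and the LUMO of partner A at -0.5 eV at B3LYP-D3(BJ)/def2-SVP. Partner B has the HOMO of partner B at -6.4 eV at B3LYP-D3(BJ)/def2-SVP and the LUMO of partner B at -1.1 eV at B3LYP-D3(BJ)/def2-SVP. The gap from the HOMO of partner A to the LUMO of partner B at B3LYP-D3(BJ)/def2-SVP, 4.7 eV, is smaller than the gap from the HOMO of partner B to the LUMO of partner A at B3LYP-D3(BJ)/def2-SVP, 5.9 eV.

How high is the climb once the two come together? We agree on the convention here: barriers are counted from the separated molecules; unless something else is named they are given in electronic energy, in the gas phase, at ωB97M-V/def2-TZVP//B3LYP-D3(BJ)/def2-SVP. The calculation gives a 10.1 kcal/mol barrier in electronic energy above the separated molecules at ωB97M-V/def2-TZVP//B3LYP-D3(BJ)/def2-SVP in the gas phase. The blind forecast of 9.5 kcal/mol for the barrier in electronic energy above the separated molecules at ωB97M-V/def2-TZVP//B3LYP-D3(BJ)/def2-SVP in the gas phase was 0.6 kcal/mol too low, which counts as a hit. At the other end of the step the board carries a -93.1 kcal/mol reaction energy in electronic energy between the separate, relaxed molecules of the two sides at ωB97M-V/def2-TZVP//B3LYP-D3(BJ)/def2-SVP in the gas phase.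

Let us leave the energies and go to the geometry of the transition state, taking one forming bond at a time. The optimised structure has C9-C8 measuring 2.34 Å at the transition state. The forecast of 2.75 Å for C9-C8 was 0.41 Å too long. For the other forming bond, the same structure has C6-C3 measuring 2.53 Å. The forecast of 2.25 Å for C6-C3 was 0.28 Å too short. C9-C8 at the transition state, 2.34 Å, is shorter than C6-C3, 2.53 Å. For scale, we write beside these C9-C8 measuring 1.47 Å at the product end of the path and C6-C3 measuring 1.51 Å.

How far have the bonds come? We need one more convention on the board: charges are IAO charges and bond orders are Wiberg bond orders in the IAO basis, at B3LYP-D3(BJ)/def2-SVP. The two forming bonds carry a bond order of 0.25 for C9-C8 at the transition state and a bond order of 0.18 for C6-C3. Two bonds of the starting molecules stand at a bond order of 2.50 for C8-C3 and a bond order of 1.50 for N7-C6.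

Charge deserves a line of its own on the board. Between the two molecules, partner A has given up 0.13 e of charge at the transition state, and partner B has taken up 0.13 e of charge at the transition state. On C9 we place C9 with a charge of -0.22 e at the reactant end of the path beside C9 with a charge of -0.11 e at the transition state. On C3 we place C3 with a charge of -0.09 e at the reactant end of the path beside C3 with a charge of -0.11 e at the transition state.

Let us put the bond orders on a common scale, each measured against its full change along the path. C9-C8 has made 23% of its change in bond order, and C6-C3 has made 18% of its change in bond order. C9-C8 and C6-C3 are about equally far along at the transition state. The two forming bonds have made 20% of their change in bond order on average at the transition state. The path has a single stage. The blind forecast that the transition state would be early holds: this is an early transition state.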